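What has to be known at the start is what stands on the reacting atoms, so take the ring of `O=[S@@:4]1[CH2:5][C:7](c2ccc(Br)cc2)=[CH:1][CH2:8][O:9]1` atom by atom. S4 carries a doubly bonded oxygen and is joined to the methylene carbon C5 and to the ring oxygen O9. O9 is joined to a second methylene carbon, C8. C7, next to C5, bears a bromophenyl group and a double bond to C1, and C1 closes the ring through C8. The ring as drawn has six atoms.

As drawn, the reaction is `O=[S@@:4]1[CH2:5][C:7](c2ccc(Br)cc2)=[CH:1][CH2:8][O:9]1>>O=[S:4]=[O:9].Brc1ccc([C:7](=[CH2:5])[CH:1]=[CH2:8])cc1`. C5-S4 and C8-O9 break. O9-S4 rises to a double bond, C5-C7 and C1-C8 rise to double bonds, and C7-C1 drops to a single bond. The step drawn here, read from left to right, is a retro-hetero-Diels-Alder loss of sulfur dioxide from a sultine to a diene.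

Can the structures alone say what this costs? The forecaster reasoned that both breaking bonds would stretch easily. It expected sulfur dioxide to be a very stable molecule to lose. The forecaster argued that the aryl group on C7 would lower the barrier a little. It inferred a figure for the barrier from these arguments. The forecaster reasoned that the new sulfur-oxygen double bond and the conjugated diene would largely make up for the two weak bonds lost. It expected the products to end close to thermoneutral and uphill of the reactant.

A number needs its terms stated: what follows is electronic energy at ωB97M-V/def2-TZVP on geometries from B3LYP-D3(BJ)/def2-SVP in the gas phase wherever nothing else is named, with each barrier counted from the reactant at its lowest located minimum. This step's numbers are for its exo transition state, which lies above the endo one. How high is the saddle point? The calculation places it at a 25.5 kcal/mol barrier in electronic energy above the reactant at its lowest located minimum at ωB97M-V/def2-TZVP//B3LYP-D3(BJ)/def2-SVP in the gas phase. The blind forecast of 27.0 kcal/mol for the barrier in electronic energy above the reactant at its lowest located minimum at ωB97M-V/def2-TZVP//B3LYP-D3(BJ)/def2-SVP in the gas phase lies 1.5 kcal/mol over the calculated value and counts as a hit.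

Where else can the count begin? The path has a minimum of its own at the reactant end, and the count from there comes to a 23.4 kcal/mol barrier in electronic energy above the minimum at the reactant end of the path at ωB97M-V/def2-TZVP//B3LYP-D3(BJ)/def2-SVP in the gas phase.

What happens when the method changes and the geometries stay? With the saddle point and the minima on both sides kept as optimised at B3LYP-D3(BJ)/def2-SVP, the barrier in electronic energy above the reactant at its lowest located minimum in the gas phase comes to 20.7 kcal/mol at B3LYP-D3(BJ)/def2-SVP, 29.7 kcal/mol at M06-2X/6-31G(d), 26.6 kcal/mol at PBE0-D3(BJ)/def2-SVP, 29.2 kcal/mol at ωB97X-D/def2-SVP and 25.5 kcal/mol at ωB97M-V/def2-TZVP. Each figure can also be set against the level that made the geometries. For the first, in electronic energy in the gas phase, the change from B3LYP-D3(BJ)/def2-SVP to M06-2X/6-31G(d)//B3LYP-D3(BJ)/def2-SVP raises the barrier, counted from the reactant at its lowest located minimum, by 9.0 kcal/mol. For the next, in electronic energy in the gas phase, the change from B3LYP-D3(BJ)/def2-SVP to PBE0-D3(BJ)/def2-SVP//B3LYP-D3(BJ)/def2-SVP raises the barrier, counted from the reactant at its lowest located minimum, by 5.9 kcal/mol. For the third, in electronic energy in the gas phase, the change from B3LYP-D3(BJ)/def2-SVP to ωB97X-D/def2-SVP//B3LYP-D3(BJ)/def2-SVP raises the barrier, counted from the reactant at its lowest located minimum, by 8.5 kcal/mol.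

And what does a surrounding continuum do to the count? Going from the gas phase to a conductor-like polarizable continuum model of acetonitrile at B3LYP-D3(BJ)/def2-SVP, in electronic energy, moves the barrier, counted from the reactant at its lowest located minimum, by 0.2 kcal/mol, which counts as about the same. Going from the gas phase to the SMD (solvation model based on density) continuum model of acetonitrile at B3LYP-D3(BJ)/def2-SVP, in electronic energy, moves the barrier, counted from the reactant at its lowest located minimum, by 0.4 kcal/mol, which counts as about the same. Going from the gas phase to a conductor-like polarizable continuum model of toluene at B3LYP-D3(BJ)/def2-SVP, in electronic energy, moves the barrier, counted from the reactant at its lowest located minimum, by 0.1 kcal/mol, which counts as about the same. Going from the gas phase to the SMD (solvation model based on density) continuum model of toluene at B3LYP-D3(BJ)/def2-SVP, in electronic energy, moves the barrier, counted from the reactant at its lowest located minimum, by 0.3 kcal/mol, which counts as about the same.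

Where does the step lead? The path closes with a 3.5 kcal/mol reaction energy in electronic energy between the minima at the two ends of the path at ωB97M-V/def2-TZVP//B3LYP-D3(BJ)/def2-SVP in the gas phase. Beside it stands a 5.6 kcal/mol reaction energy in electronic energy between the minima at the two ends of the path at B3LYP-D3(BJ)/def2-SVP in the gas phase. Last comes a 9.9 kcal/mol reaction energy in electronic energy between the separate, relaxed molecules of the two sides at ωB97M-V/def2-TZVP//B3LYP-D3(BJ)/def2-SVP in the gas phase. The blind forecast of 3.0 kcal/mol for the reaction energy in electronic energy between the separate, relaxed molecules of the two sides at ωB97M-V/def2-TZVP//B3LYP-D3(BJ)/def2-SVP in the gas phase lies 6.9 kcal/mol under the calculated value.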